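The question is which bonds change in the step `C/[N:8]=[N+:1](\C)[N-:3]C(=O)CC#N.FC(F)[C:6]#[CH:5]>>C[N:8]1[N:1](C)[N:3](C(=O)CC#N)[C:6](C(F)F)=[CH:5]1` and what barrier this step has in two kinds of calculation on one set of geometries.

The step drawn here, read from left to right, is a 1,3-dipolar cycloaddition of an azimine to an alkyne.

Two bonds have to be made, N8-C5 and N3-C6; the drawn structures break none. N8-N1 drops to a single bond, and C5-C6 drops from the triple bond of the alkyne to a double bond.

The azimine is an open chain of three nitrogens, N8, N1 and N3, with N1 in the middle. N8 carries a methyl group and is double-bonded to N1. N1 carries another methyl group and the formal positive charge. N3 carries the formal negative charge and an acyl group, whose carbonyl carbon is joined through a methylene group to a cyano group. The other reactant is a terminal alkyne of three carbons: C5 carries a hydrogen, and C6 carries a difluoromethyl group.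

The two ends of the nitrogen chain take up the two alkyne carbons. N8 bonds to C5, the carbon with the hydrogen, and N3 bonds to C6, the carbon with the difluoromethyl group.

The product `C[N:8]1[CH:5]=[C:6](C(F)F)[N:3](C(=O)CC#N)[N:1]1C` is a neutral ring of five atoms, closed by the new bonds N8-C5 and N3-C6, with a double bond between C5 and C6. Each of the three ring nitrogens now has three single bonds and no formal charge.

Gas phase, electronic energies, barriers from the separated molecules; the geometries come from B3LYP-D3(BJ)/def2-SVP.

This step's barrier is 8.6 kcal/mol at M06-2X/def2-TZVP and 7.8 kcal/mol at ωB97M-V/def2-TZVP: it moves by -0.8 kcal/mol.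

Of its class 255 steps are computed alike: for them that move has a median of -0.9 kcal/mol, and eight of ten lie between -1.7 kcal/mol and -0.2 kcal/mol: this step lies inside that span.

Add the class's median to a barrier at M06-2X/def2-TZVP: in eight of ten or more of these steps the sum lay within 0.8 kcal/mol of the barrier at ωB97M-V/def2-TZVP; on a next step of the class allow for as much.

For this step too the sum came within the allowance: 7.7 kcal/mol, 0.1 kcal/mol from its barrier at ωB97M-V/def2-TZVP.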